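The question is how the step `CC[S@@:8](=O)c1ccoc1.C[C:9](=[O:1])[O:3][OH:5]>>CC[S@@:8](=O)(c1ccoc1)=[O:5].C[C:9]([OH:1])=[O:3]` runs along its path from the reactant end to the product end: where the transition state lies and in what order its bonds change.

At the reactant end of the path stand the two molecules as drawn, the sulfoxide `CC[S@@:8](=O)c1ccoc1` and the peracid `C[C:9](=[O:1])[O:3][OH:5]`. In the sulfoxide, S8 carries an ethyl group, a doubly bonded oxygen and a furan ring. In the peracid, C9 carries a methyl group, a doubly bonded O1 and a singly bonded O3, and O3 is joined to O5, which bears H5. The step drawn here, read from left to right, is an oxidation of a sulfoxide to a sulfone by a peracid.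

The drawn structures name the bonds at stake. Two bonds form, S8-O5 and H5-O1, and two break, O5-H5 and O5-O3. O5 therefore passes from O3 to S8, and H5 passes from O5 to O1. C9-O1 drops to a single bond and O3-C9 rises to a double bond. The ethyl group, the furan ring and the methyl group keep their bonds as drawn. The right-hand side thus holds a sulfone with two oxygens on S8 and an acid in which the former H5 stands on O1.

The level is B3LYP-D3(BJ)/def2-SVP in the gas phase and the energies are given in electronic energy, unless something else is named; a barrier is counted from the complex of the two partners. Likewise, by bond order is meant the Wiberg bond order in the IAO basis. In the calculation, with the eye on S8, O5, O3, H5 and O1, at 3% of the stretch of the path in which the bonds change the electronic energy at B3LYP-D3(BJ)/def2-SVP in the gas phase is 7.0 kcal/mol above the complex of the two partners, with S8-O5 at 2.42 Å (bond order 0.08), H5-O1 at 1.75 Å (0.10), O5-H5 at 0.99 Å (0.74), O5-O3 at 1.47 Å (0.89).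

Where does the transition state lie? The transition state comes at 38% of the stretch of the path in which the bonds change. Judged by how far the bond changes have come at the transition state, 23% on average (under 40% early, over 60% late), the transition state is early; the per cent of the stretch says where it lies on the way, which is another measure. The saddle point on this path carries a barrier in electronic energy above the complex of the two partners at B3LYP-D3(BJ)/def2-SVP in the gas phase that comes to 12.6 kcal/mol. Right beside it stands a barrier in electronic energy above the complex of the two partners at ωB97M-V/def2-TZVP//B3LYP-D3(BJ)/def2-SVP in the gas phase that comes to 21.6 kcal/mol.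

How does O5-O3 stand against the other three bonds at that saddle point? At the transition state, S8-O5 is less advanced than O5-O3; at the transition state, H5-O1 is less advanced than O5-O3; at the transition state, O5-O3 is further along than O5-H5. And the two bonds at H5? H5-O1 and O5-H5 are about equally far along at the transition state. The path has a single stage.

Do the bonds change together or one after the other? Along the path S8-O5 lags behind O5-O3, and along the path H5-O1 lags behind S8-O5. Along the path H5-O1 and O5-H5 change together.

Where along the stretch does each bond reach the middle of its change? O5-O3 reaches half of its change at 41% of the stretch of the path in which the bonds change, and S8-O5 reaches half of its change at 61% of that stretch. H5-O1 reaches half of its change at 85% of that stretch, and O5-H5 reaches half of its change at 86% of that stretch.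

The bonds to look at next are O5-H5 and H5-O1, beside S8-O5 and O5-O3. On the computed path, at 75% of the stretch of the path in which the bonds change the electronic energy at B3LYP-D3(BJ)/def2-SVP in the gas phase is 2.5 kcal/mol above the complex of the two partners, with S8-O5 at 1.79 Å (bond order 0.70), H5-O1 at 1.54 Å (0.25), O5-H5 at 1.09 Å (0.60), O5-O3 at 2.14 Å (0.16). At 75% of that stretch the path is not yet at its end: the energy there lies 66.1 kcal/mol above the minimum at the product end of the path. The calculation gives a reaction energy of -63.6 kcal/mol in electronic energy between the minima at the two ends of the path at B3LYP-D3(BJ)/def2-SVP in the gas phase. Oxidised sulfur needs a larger basis than def2-SVP. For steps of this kind the more reliable ωB97M-V/def2-TZVP puts the reaction energy about 14 kcal/mol lower than B3LYP-D3(BJ)/def2-SVP does, which would make it about -78 kcal/mol for this step.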